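Notes to self on the ethyl-plus-hydrogen transfer. On seeing the structures, the forecaster thought of a group transfer through a cyclic array in which a saturated carbon travels where a hydrogen usually would. The reaction as drawn is `[H]/[N:9]=[CH:8]\N.C[CH2:4][NH:1][NH2:2]>>C[CH2:4][CH:8](N)[NH2:9].[H]/[N:2]=[N:1]\[H]`. To fix the names, partner A is `C[CH2:4][NH:1][NH2:2]`, which bears N1, N2, C4 and H2, and partner B is `[H]/[N:9]=[CH:8]\N`, which bears C8 and N9. Reading off the drawing: C8-C4 forms and N9-H2 forms. On the other side C4-N1 breaks and H2-N2 breaks. The reacting atoms close a ring of six atoms at the saddle point.

The forecaster reasoned that a hydrogen migrates readily in such a ring because its spherical orbital can bond to two centres at once. It reasoned that a tetrahedral carbon must rehybridise and bridge two atoms with a directional orbital, and that this should be costly. The barrier was therefore expected to be very high compared with a pure hydrogen transfer. The forecaster pictured the hydrogen transfer as the easy component, and it expected H2 to sit somewhat closer to N2 than to N9. The forecaster argued that the carbon motion would trail and that the hydrazine nitrogen would still grip its hydrogen firmly. The forecaster assumed a mildly favourable reaction energy, and it concluded that the transition state should sit midway between the two sides.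

Now the calculation, geometry before energy. The hydrogen starts on partner A with an H2-N2 distance of 1.03 Å at the reactant end of the path. The optimised saddle point has an H2-N2 distance of 1.62 Å at the transition state. The forecast of 1.22 Å for H2-N2 is 0.40 Å shorter than the calculated value. On the receiving side of the same hydrogen the structure shows an N9-H2 distance of 1.08 Å, against an N9-H2 distance of 1.02 Å at the product end of the path. For this second contact of H2, the blind forecast of 1.38 Å for N9-H2 at the transition state is 0.30 Å longer than the calculated value. The two carbon contacts are worth writing down as well: the saddle point carries a C4-N1 distance of 2.38 Å and a C8-C4 distance of 2.57 Å.

Next question: how high is the saddle point? A convention to note beforehand: what follows is electronic energy at ωB97M-V/def2-TZVP on geometries from B3LYP-D3(BJ)/def2-SVP in the gas phase wherever nothing else is named, with each barrier counted from the separated molecules. The climb comes out as an 83.6 kcal/mol barrier in electronic energy above the separated molecules at ωB97M-V/def2-TZVP//B3LYP-D3(BJ)/def2-SVP in the gas phase. Concerning that height, the blind forecast of 46.0 kcal/mol for the barrier in electronic energy above the separated molecules at ωB97M-V/def2-TZVP//B3LYP-D3(BJ)/def2-SVP in the gas phase lies 37.6 kcal/mol under the calculated value. The two sides of the equation are separated by an 11.8 kcal/mol reaction energy in electronic energy between the separate, relaxed molecules of the two sides at ωB97M-V/def2-TZVP//B3LYP-D3(BJ)/def2-SVP in the gas phase. At this level the reaction is uphill, so the forecaster's guess of a mildly favourable reaction energy does not hold.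

Last question: how far along does each bond stand at the top? For bookkeeping, the bond orders are of Wiberg's kind, in the IAO basis and the charges are IAO charges, at B3LYP-D3(BJ)/def2-SVP. For the hydrogen pair, H2-N2 has made 80% of its change in bond order at the transition state, and N9-H2 has made 77% of its change in bond order. For the carbon pair, C4-N1 has made 67% of its change in bond order, while C8-C4 has made 22% of its change in bond order. Over the whole set, on average the four forming and breaking bonds stand at 62% of their change in bond order. As to where the saddle point lies on the path, the blind forecast that the transition state would be central does not hold: this is a late transition state.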